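Take the drawing and see what sits where: `N#C[C:1]1=[C:7](C#N)[C@@H:11]2[CH2:9][CH2:8][C@H:4]1[CH:6]=[C:10]2c1cccnc1>>N#C[c:1]1[c:7](C#N)[cH:11][c:10](-c2cccnc2)[cH:6][cH:4]1.[CH2:9]=[CH2:8]`. C1 and C7 each carry a cyano group, and the two carbons are joined by a drawn double bond. C10 carries the pyridine ring and shares a second drawn double bond with C6, which bears one hydrogen. C11 and C4 are the bridgeheads, each with one hydrogen. C11 stands next to C7 and C10, so a cyano-bearing carbon and the pyridine-bearing carbon flank it. C4 stands next to C1 and C6. C8 and C9 are plain methylene carbons, tied to each other by a single bond, and they make the third bridge between C11 and C4.

Walk round C1, C7, C11, C10, C6 and C4 and you have a six-membered ring that already holds two double bonds. The two ring carbons that keep it from being a benzene ring are the bridgeheads, each with a bond out to the methylene bridge. Break C11-C9 and C4-C8 and the bridge comes away as ethylene, `[CH2:9]=[CH2:8]`, in which C8-C9 rises to a double bond. The six-membered ring is left as the benzene ring of `N#C[c:1]1[cH:4][cH:6][c:10](-c2cccnc2)[cH:11][c:7]1C#N`. The cyano groups stay on the neighbouring carbons C1 and C7, and the pyridine ring stays on C10. One molecule goes in and two come out. What I want next is the height of the barrier to losing the bridge.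

Each number in a solvent rests on single points at the gas-phase geometries, in electronic energy at B3LYP-D3(BJ)/def2-SVP, and is set against the gas phase; the barrier is counted from the minimum at the reactant end of the path; up to 0.5 kcal/mol counts as about the same. For this loss of ethylene the calculation gives a barrier of 30.9 kcal/mol in the gas phase. In the conductor-like model acetonitrile lowers the barrier by 0.9 kcal/mol and toluene lowers it by 0.5 kcal/mol: the second counts as about the same as in the gas phase. In SMD acetonitrile lowers the barrier by 0.2 kcal/mol and toluene raises it by 0.4 kcal/mol: both count as about the same as in the gas phase. For toluene SMD leaves the barrier 0.9 kcal/mol above the conductor-like model's, the larger of the two gaps between the models. The charges are IAO charges. The labelled atoms are the ring carbons C1, C7, C11, C10, C6 and C4 and the bridge carbons C8 and C9: at them C11-C9 and C4-C8 break, C8-C9 rises to a double bond, C11-C7, C11-C10, C1-C4 and C4-C6 gain double-bond character, and C7-C1 and C6-C10 lose double-bond character. The labelled atoms bear about as much charge, whatever its sign, at the transition state as at the reactant end of the path. In every 100 steps computed alike whose labelled atoms bear about as much charge, signs aside, at the transition state, acetonitrile in the conductor-like model lowers the barrier in 46, raises it in 18 and leaves it about the same in 36: this step belongs to the 46 with the lower barrier; in SMD acetonitrile leaves this step's barrier about the same.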